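`C1CC1[C:7]#[N+:4][O-:9].N#C[C:2]#[C:6]C#N`

A cyclopropyl group sits on C7 of the nitrile oxide, and a cyano group sits on each of the alkyne carbons C2 and C6: `C1CC1[C:7]#[N+:4][O-:9].N#C[C:2]#[C:6]C#N>>N#C[c:2]1[c:7](C2CC2)[n:4][o:9][c:6]1C#N`. As drawn, from left to right, this step is a 1,3-dipolar cycloaddition of a nitrile oxide to an alkyne.

In the nitrile oxide `[O-:9][N+:4]#[C:7]C1CC1`, C7 is triple-bonded to N4; N4 carries a positive formal charge, and O9, bonded to N4 alone, carries a negative one. The alkyne `N#C[C:2]#[C:6]C#N` is a chain of four carbons with a nitrogen at each end, and C2 and C6 are its inner two carbons, joined by a triple bond. Two bonds form: C7-C2 joins the nitrile oxide carbon to one alkyne carbon, and O9-C6 joins the oxygen to the other. C7-N4 and C2-C6, drawn as triple bonds in the starting molecules, are ring bonds in `N#C[c:6]1[o:9][n:4][c:7](C2CC2)[c:2]1C#N`, whose five-membered ring runs through C2, C7, N4, O9 and C6 in that order. The product carries no formal charges.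

Every barrier here is an electronic energy at B3LYP-D3(BJ)/def2-SVP; the geometries are those optimised in the gas phase, and a solvent model enters by single-point energies on them; each barrier stands above the separated molecules. This step's barrier stands at 5.5 kcal/mol in the gas phase and at 6.1 kcal/mol in a conductor-like polarizable continuum model of acetonitrile; the shift with the change of medium is +0.6 kcal/mol. Looking at all 285 counted steps of this class, a median shift of +2.0 kcal/mol is found, and a span of +1.1 kcal/mol to +2.9 kcal/mol for eight of ten; this step, itself counted, lies below that span. If a further step of this class is in question, the estimate of the barrier in the conductor-like model of acetonitrile is the value in the gas phase plus 2.0 kcal/mol; the margin that goes with the estimate is 0.9 kcal/mol, the span's greatest distance from the median; the margin is as wide as the shift scatters in the class and says nothing of a model's accuracy. With this step's own numbers the rule reads 5.5 kcal/mol plus 2.0 kcal/mol, or 7.5 kcal/mol; computed in the conductor-like model of acetonitrile, the barrier is 6.1 kcal/mol, and that leaves 1.4 kcal/mol, outside the margin; had nothing been added, only 0.6 kcal/mol would lie between the two: this step is served better without the rule.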